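I have this step in front of me, `CO[C@H:2]1[CH:4]=[C:7](c2ccccn2)[C:8]1=O>>CO/[CH:2]=[CH:4]\[C:7](c1ccccn1)=[C:8]=O`, and I cannot see how to follow it from one end to the other: what changes, and where is the top of the climb?

Take it slowly and start with the bonds, reading them off the two drawings. One bond breaks: C8-C2. No bond forms between atoms that were unconnected. The remaining changes are shifts of double bonds along the same carbons. C7-C4 drops to a single bond. C4-C2 rises to a double bond. C8-C7 rises to a double bond.

Now put the substituents on these atoms. On the left, the reactant holds a four-membered carbon ring. C2 carries the methoxy group and one hydrogen, C4 carries one hydrogen, C7 carries the pyridine ring, and C8 carries the carbonyl oxygen. On the right, the same atoms form an open chain, with the methoxy group on C2 at one end and the oxygen on C8 at the other. C8 now has two double bonds, one to C7 and one to its oxygen. The pyridine ring stays on C7 on both sides, and its own bonds are the same in both drawings.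

As drawn, from left to right, this step is an electrocyclic ring opening of a cyclobutenone to a vinylketene.

We need two conventions for the walk along the path. Barriers are counted from the minimum at the reactant end of the path; unless something else is named they are given in electronic energy, in the gas phase, at B3LYP-D3(BJ)/def2-SVP. Likewise, by bond order is meant the Wiberg bond order in the IAO basis, by charge the IAO charge.

The bond to keep your eye on is C8-C2. Where does the transition state lie? The transition state comes at 45% of the stretch of the path in which the bonds change. Look at C8-C2 there: at 45% of the stretch of the path in which the bonds change the electronic energy at B3LYP-D3(BJ)/def2-SVP in the gas phase is 29.0 kcal/mol above the minimum at the reactant end of the path, with C8-C2 at 2.07 Å (bond order 0.43).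

How high is the barrier from the reactant side? The calculation gives a 29.0 kcal/mol barrier at B3LYP-D3(BJ)/def2-SVP in the gas phase, in electronic energy, above the minimum at the reactant end of the path. Beside it stands a 33.9 kcal/mol barrier at ωB97M-V/def2-TZVP//B3LYP-D3(BJ)/def2-SVP in the gas phase, in electronic energy, above the minimum at the reactant end of the path.

How far has C8-C2 gone at the transition state? At the transition state the breaking bond stands at 53% of its change in bond order; under 40% counts as early and over 60% as late, so it is central; the per cent of the stretch measures something else, the place on the way. And at which place on the way is C8-C2 half changed? C8-C2 is half changed at 43% of the stretch of the path in which the bonds change. Along the path the bonds change in one stage.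

Stay with C8-C2 and go on along the path: at 96% of the stretch of the path in which the bonds change the electronic energy at B3LYP-D3(BJ)/def2-SVP in the gas phase is 5.6 kcal/mol above the minimum at the reactant end of the path, with C8-C2 at 2.54 Å (bond order 0.07). From the point at 96% of that stretch the energy has 14.8 kcal/mol yet to fall to the minimum at the product end of the path. The step as a whole has a -9.2 kcal/mol reaction energy at B3LYP-D3(BJ)/def2-SVP in the gas phase, in electronic energy, between the minima at the two ends of the path.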